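What the forecaster could see was a drawing: the two molecules, the bonds that change, the level and the medium that were asked for. It saw no energy, no distance and no charge from the calculation. The drawing is `CS(=O)(=O)[N:4]=[N+:3]=[N-:9].CO[C:5]#[CH:2]>>CO[c:5]1[n:9][n:3][n:4](S(C)(=O)=O)[cH:2]1`. As drawn, from left to right, this step is a 1,3-dipolar cycloaddition of an azide to an alkyne. Partner A is `CS(=O)(=O)[N:4]=[N+:3]=[N-:9]`, which bears N3, N4 and N9, and partner B is `[CH:2]#[C:5]OC`, which bears C2 and C5.

Partner A carries a methylsulfonyl group on N4, and N9 is the bare far end of its chain of three nitrogens. Partner B has a methoxy group on C5 and a hydrogen on C2. The new bonds are N4-C2 and N9-C5. The product is a five-membered ring of three nitrogens and two carbons, with the sulfonyl group on one ring nitrogen and the methoxy group on one ring carbon.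

From there the forecaster reasoned that the sulfonyl group would make the azide a good acceptor. It reasoned that the methoxy group would push electron density into the alkyne. The forecaster assumed that the barrier would come from bending two linear molecules toward the ring and from how well the frontier orbitals pair up. The forecaster expected the activation of both partners and a strongly downhill ring closure to keep that barrier down. It expected both new bonds to be still long at the transition state. N4-C2 should be the shorter of the pair, since C2 would be the open end of the alkyne with the largest coefficient. N9-C5 would be the longer, since bare N9 would have to approach the carbon that bears the methoxy group. The forecaster concluded that the strongly downhill closure and those long bonds would make the transition state central.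

Now to the calculation, one item at a time. I start with the geometry, the part a bench chemist can picture. The saddle point has a single imaginary frequency of 433i cm-1, and the path runs in one stage.

How long are the two new bonds at the top of the climb? The optimised structure has an N4-C2 distance of 2.18 Å at the transition state. The forecast of 2.20 Å for N4-C2 proved 0.02 Å too long, which counts as a hit. Across the closing ring, the same structure has an N9-C5 distance of 2.29 Å. The forecast of 2.32 Å for N9-C5 proved 0.03 Å too long, which counts as a hit. For scale, the finished ring has an N4-C2 distance of 1.37 Å at the product end of the path and an N9-C5 distance of 1.36 Å.

Distance is one measure, and electrons are another. Charges are IAO charges and bond orders are Wiberg bond orders in the IAO basis, at B3LYP-D3(BJ)/def2-SVP. The new bonds at the saddle point come out with a bond order of 0.27 for N4-C2 at the transition state and a bond order of 0.26 for N9-C5. The old multiple bonds in that structure stand at a bond order of 2.17 for N3-N9 and a bond order of 2.41 for C2-C5. How far along does that put the new pair? N4-C2 has made 22% of its change in bond order, and N9-C5 has made 20% of its change in bond order. On average the two forming bonds stand at 21% of their change in bond order. The blind forecast that the transition state would be central does not hold: the transition state is early.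

Which way does charge go between the two molecules? Take the frontier orbitals of the separate partners. Partner B brings the HOMO of partner B at -6.6 eV at B3LYP-D3(BJ)/def2-SVP, and partner A brings the LUMO of partner A at -2.1 eV at B3LYP-D3(BJ)/def2-SVP. The other pairing has the HOMO of partner A at -8.2 eV at B3LYP-D3(BJ)/def2-SVP and the LUMO of partner B at 1.3 eV at B3LYP-D3(BJ)/def2-SVP. The gap from the HOMO of partner B to the LUMO of partner A at B3LYP-D3(BJ)/def2-SVP, 4.5 eV, is smaller than the gap from the HOMO of partner A to the LUMO of partner B at B3LYP-D3(BJ)/def2-SVP, 9.6 eV. At the saddle point itself, partner B has given up 0.07 e of charge at the transition state, and partner A has taken up 0.07 e of charge at the transition state.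

That leaves the cost of the climb and what the finished ring gives back. Energies are given in electronic energy with zero-point energy at B3LYP-D3(BJ)/def2-TZVP//B3LYP-D3(BJ)/def2-SVP in the gas phase and a barrier is counted from the separated molecules, unless something else is named. The bending bill and the attraction between the bent molecules can be read in one line: the 20.9 kcal/mol of electronic energy to distort partner A, the 10.2 kcal/mol of electronic energy to distort partner B and the electronic interaction energy of -15.7 kcal/mol between them add up to the barrier of 15.4 kcal/mol in electronic energy above the separated molecules at B3LYP-D3(BJ)/def2-SVP in the gas phase. For the whole step, the calculation has a -61.8 kcal/mol reaction energy between the separate, relaxed molecules of the two sides, in electronic energy with zero-point energy at B3LYP-D3(BJ)/def2-TZVP//B3LYP-D3(BJ)/def2-SVP in the gas phase. Last comes a barrier that comes to 20.4 kcal/mol above the separated molecules, in electronic energy with zero-point energy at B3LYP-D3(BJ)/def2-TZVP//B3LYP-D3(BJ)/def2-SVP in the gas phase. The blind forecast of 15.0 kcal/mol for the barrier in electronic energy with zero-point energy above the separated molecules at B3LYP-D3(BJ)/def2-TZVP//B3LYP-D3(BJ)/def2-SVP in the gas phase proved 5.4 kcal/mol too low.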